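`CC(C)(C)[N:1]([OH:5])[C:6](=[O:4])[CH2:2]C`

On N1 of the reactant sit three groups: a tert-butyl group, the hydroxyl oxygen O5 with its hydrogen H5, and the carbonyl carbon C6. C6 bears the carbonyl oxygen O4 and the methylene carbon C2, and C2 carries a methyl group. The reaction as drawn is `CC(C)(C)[N:1]([OH:5])[C:6](=[O:4])[CH2:2]C>>CC(C)(C)[N:1]([O-:5])[C:6]#[O+:4].C[CH3:2]`. C2-H5 forms, O5-H5 breaks and C2-C6 breaks. The products are ethane and a fragment in which O5 bears a formal negative charge and O4 a formal positive one, with C6-O4 drawn as a triple bond.

The forecaster reasoned that the hydrogen transfer would have no electronic driving force, because H5 would land on a saturated methylene carbon that it mistakenly took to have no acidifying group, though C2 is α to the carbonyl in the reactant. It judged that the products would lie far uphill, so the transition state should be late, with the carbon-carbon bond largely broken and the hydrogen nearly delivered. The forecaster reasoned that these costs would all enter the barrier.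

The forecaster argued that H5 would have to begin leaving O5 before C2 could hold it, and that a developing negative charge on O5 would assist that cleavage. It concluded that O5-H5 should change earlier than C2-H5. The forecaster thought that the hydrogen shift and the carbon-carbon rupture would be poorly coupled, so the path should run in two stages: hydrogen transfer first, then completion of the carbon-carbon cleavage.

What follows is electronic energy at B3LYP-D3(BJ)/def2-SVP in the gas phase wherever nothing else is named, with each barrier counted from the minimum at the reactant end of the path. Throughout, the bond orders are of Wiberg's kind, in the IAO basis. Take C2, H5 and O5: 2% into the stretch of the path in which the bonds change, the electronic energy at B3LYP-D3(BJ)/def2-SVP in the gas phase stands at 15.3 kcal/mol above the minimum at the reactant end of the path; C2-H5 is 1.98 Å long (bond order 0.03), O5-H5 is 0.97 Å long (0.81), C2-C6 is 1.66 Å long (0.90).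

Where does the transition state lie? The transition state comes at 58% of the stretch of the path in which the bonds change. The blind forecast that the transition state would be late holds: judged by how far the bond changes have come, the transition state is late.

How high does the transition state stand? The calculation gives a barrier in electronic energy above the minimum at the reactant end of the path at B3LYP-D3(BJ)/def2-SVP in the gas phase that comes to 66.3 kcal/mol. Beside it stands a barrier in electronic energy above the minimum at the reactant end of the path at ωB97M-V/def2-TZVP//B3LYP-D3(BJ)/def2-SVP in the gas phase that comes to 70.6 kcal/mol. The blind forecast of 58.0 kcal/mol for the barrier in electronic energy above the minimum at the reactant end of the path at B3LYP-D3(BJ)/def2-SVP in the gas phase was 8.3 kcal/mol too low.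

Do the three bonds change together or one after the other? C2-C6 reaches half of its change at 48% of the stretch of the path in which the bonds change, O5-H5 reaches half of its change at 51% of that stretch, and C2-H5 reaches half of its change at 53% of that stretch. C2-C6 and O5-H5 are about equally far along at the transition state. On the two bonds of the hydrogen, the blind forecast that O5-H5 would change before C2-H5 along the path stays open: the calculation does not settle it.

Now the shape of the path. The forecast that the path would run in two stages does not hold: the path runs in one stage.

The same atoms C2, H5 and O5 come up once more: 98% into the stretch of the path in which the bonds change, the electronic energy at B3LYP-D3(BJ)/def2-SVP in the gas phase stands at 58.0 kcal/mol above the minimum at the reactant end of the path; C2-H5 is 1.11 Å long (bond order 0.87), O5-H5 is 1.86 Å long (0.06), C2-C6 is 2.65 Å long (0.04).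

The point at 98% of that stretch is not the path's end: its energy stands 9.3 kcal/mol above the minimum at the product end of the path. The calculation finds a 48.7 kcal/mol reaction energy in electronic energy between the minima at the two ends of the path at B3LYP-D3(BJ)/def2-SVP in the gas phase.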